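`CC(C)(C)[C:2]#[N+:1][N-:6][CH:9]=[C:8](C)[CH3:3]`

Which groups sit at the reacting atoms? C2, the nitrile carbon, carries a tert-butyl group. C3 is a methyl carbon on C8, and C8 carries a second methyl group and a double bond to C9. C9 bears one hydrogen and is joined to N6. The reaction as drawn is `CC(C)(C)[C:2]#[N+:1][N-:6][CH:9]=[C:8](C)[CH3:3]>>CC(C)(C)/[CH:2]=[N:1]/[N:6]=[CH:9]\[C:8](C)=[CH2:3]`.

The step drawn here, read from left to right, is a [1,6] shift of hydrogen from a methyl group, cis to the dipole on the far carbon of the vinyl group, to the nitrile carbon of an N-vinyl nitrile imine, giving an azine. This shift is one of two rival steps of this nitrile imine, and this calculation does not show it to beat the other, ring closure to a 4H-pyrazole.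

What are the two molecules? The reactant is a nitrile imine with a formal positive charge on N1 and a formal negative charge on N6. The product is an azine, drawn with no formal charge on any atom.

Which bonds to hydrogen change? H3 passes from C3 to C2: H3-C3 breaks and H3-C2 forms.

Which bonds between the heavier atoms change as drawn? C3-C8 rises to a double bond, and C8-C9 drops to a single bond. C9-N6 rises to a double bond, and N1-C2 drops to a double bond.

What stands at the two carbons that exchange H3 in the product? C3 is a methylene end, and C2 bears the former H3 beside its tert-butyl group.

Each barrier stands above the reactant at its lowest located minimum; the geometries are those optimised in the gas phase, and a solvent model enters by single-point energies on them; the barriers told here are electronic energies, all at B3LYP-D3(BJ)/def2-SVP. From the gas phase to a conductor-like polarizable continuum model of acetonitrile this step's barrier goes from 24.8 kcal/mol to 24.0 kcal/mol; the shift with the change of medium is -0.8 kcal/mol. Taking the 99 counted steps of the class together, a median shift of -0.7 kcal/mol is found, and a span of -1.1 kcal/mol to -0.3 kcal/mol for eight of ten; this step, itself counted, lies within that span. With a further step of the class in view, the estimate of the barrier in the conductor-like model of acetonitrile is the value in the gas phase less 0.7 kcal/mol, plus or minus 0.4 kcal/mol, the span's greatest distance from the median; the margin is on the shift alone, not on how true the continuum model is; more than half of the median shift is margin here (0.4 kcal/mol of 0.7 kcal/mol): the direction carries to a further step, the size much less so. This step's barrier by the rule is 24.8 kcal/mol less 0.7 kcal/mol, which is 24.1 kcal/mol; computed in the conductor-like model of acetonitrile, the barrier is 24.0 kcal/mol; the gap, 0.1 kcal/mol, lies inside the margin; without the 0.7 kcal/mol of the rule the gap is 0.8 kcal/mol.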